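`O=C(C(F)(F)F)[C@:4]12O[C@H:6]([CH:7]=[CH:5]1)[C:9](C(F)(F)F)=[C:2]2C(F)(F)F`

Which bonds have to be made and broken here, and between which labelled atoms? Keep your eye on C4-C5 and C6-C7 as you read this reaction from left to right: `O=C(C(F)(F)F)[C@:4]12O[C@H:6]([CH:7]=[CH:5]1)[C:9](C(F)(F)F)=[C:2]2C(F)(F)F>>O=C(C(F)(F)F)[c:4]1o[cH:6][c:9](C(F)(F)F)[c:2]1C(F)(F)F.[CH:5]#[CH:7]`. The step drawn here, read from left to right, is a retro-Diels-Alder loss of an alkyne from a 7-oxanorbornadiene to a furan.

What are you looking at on the left? The reactant is a bicycle with two bridgehead carbons, C4 and C6. Three bridges run between them: the oxygen atom, the two-carbon bridge of C5 and C7, and the two-carbon bridge of C2 and C9. Each of these carbon bridges holds a double bond.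

So what breaks? C4-C5 breaks and C6-C7 breaks. Those are the two bonds lost, and no bond forms between atoms that were apart in the reactant. Every other change is a change of order between atoms that are already joined. C4-C2 rises to a double bond. C9-C6 rises to a double bond. C2-C9 drops to a single bond. And C7-C5, a double bond in the reactant, is the triple bond of acetylene on the right.

What do the products look like? There are two of them. One is acetylene, made of C5 and C7, each with its single hydrogen. The other is a furan, a five-membered ring holding one oxygen. Walk around that ring and you meet the oxygen, C4, C2, C9 and C6, and then the oxygen again. The bridging oxygen of the reactant is therefore the ring oxygen of the furan, still bonded to C4 and to C6.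

Which groups sit on the reacting atoms? C4 bears a trifluoroacetyl group, attached through its carbonyl carbon. C6, the other bridgehead, bears a hydrogen. C2 and C9 each bear a trifluoromethyl group, and C2 stands next to C4 while C9 stands next to C6. All of these groups stay where they are throughout the step. In the furan, then, C6 is the one ring carbon with a hydrogen, and C4, C2 and C9 carry the three fluorinated groups on neighbouring ring positions.

At B3LYP-D3(BJ)/def2-SVP in the gas phase: electronic energies, counted from the minimum at the reactant end of the path; a bond's progress is the share made of its change in Wiberg bond order between the path's two ends. The barrier comes to 33.5 kcal/mol, the reaction energy to +6.7 kcal/mol. At the saddle point C4-C5 measures 2.25 Å (bond order 0.33) and C6-C7 measures 2.02 Å (bond order 0.46). The 90 steps of its class, computed alike, have a median of 60% for how far the two breaking bonds have come at the saddle point, and eight of ten lie between 59% and 62%; here it is 59% on the mean: this step lies at the lower edge of that span, within a point of its end. These steps split at their median reaction energy, +11.2 kcal/mol: the less uphill half has its saddle points at a median of 60%, the other half at 61%: within a point of each other: in this class the two halves do not part; this step is of the less uphill half. Three classes, computed alike and ordered by their median reaction energies, each with that median and, behind it, the median of how far the bonds have come at its saddle points: 166 steps of the kind a 1,3-dipolar cycloaddition of a nitrile ylide to an alkene: -61.9 kcal/mol, 23%; 120 steps of the kind a propargyl Claisen-type [3,3]-sigmatropic rearrangement to an allene: -24.9 kcal/mol, 38%; this step's own class, 90 steps: +11.2 kcal/mol, 60%. Within 2 points of the median of this step's class: there lie eight of ten or more of its steps, and so much a next step of the class has to allow for. At the more reliable ωB97M-V/def2-TZVP the median reaction energy for the 1,3-dipolar cycloaddition of a nitrile ylide to an alkene would be about -70 kcal/mol in place of -61.9 kcal/mol.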